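Start with what you can read off the drawing, the groups on and next to the reacting atoms: `C=CC[N+:8](=[CH2:6])[O-:1].c1ccc([C:7]#[CH:2])nc1>>C=CC[N:8]1[CH2:6][C:7](c2ccccn2)=[CH:2][O:1]1`. As drawn, from left to right, this step is a 1,3-dipolar cycloaddition of a nitrone to an alkyne.

What sits on the nitrone? Its three reacting atoms run C6, N8, O1. C6 is a methylene end, bearing two hydrogens beside its double bond to N8. N8 carries the formal plus charge and, beside its bonds to C6 and O1, an allyl group, joined through that group's own methylene carbon. O1 carries the formal minus charge and bears no other substituent. The carbon-carbon double bond of the allyl group is drawn the same on both sides of the arrow, and you can leave it out of the reacting atoms.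

And the alkyne? Its two ends differ as drawn. C2 is the terminal carbon and bears one hydrogen. C7 bears a pyridine ring, attached through the ring carbon next to the ring nitrogen. That ring, too, is drawn the same on both sides.

Which atoms meet? Read the labels: the methylene end C6 meets C7, the carbon with the pyridine ring, and O1 meets C2, the carbon with the hydrogen. Two bonds form, C6-C7 and O1-C2. C6-N8 drops to a single bond, and C7-C2, a triple bond in the alkyne, is drawn as a double bond in the product.

What is new in the product? A five-membered ring of N8, C6, C7, C2 and O1, with its double bond between C7 and C2. C7 keeps the pyridine ring and now holds C6, C2 keeps its hydrogen and now holds O1, and N8 keeps the allyl group. N8 and O1 are drawn neutral.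

Electronic energies in the gas phase, barriers from the separated molecules; both levels on geometries from B3LYP-D3(BJ)/def2-SVP. From B3LYP/def2-SVP to B3LYP-D3(BJ)/def2-SVP this step's barrier goes from 12.5 kcal/mol to 4.8 kcal/mol: by -7.7 kcal/mol. Eight of ten of the 194 steps of its class computed alike show a move between -9.1 kcal/mol and -6.1 kcal/mol, with a median of -7.7 kcal/mol: this step lies inside that span. Add the class's median to a barrier at B3LYP/def2-SVP: in eight of ten or more of these steps the sum lay within 1.6 kcal/mol of the barrier at B3LYP-D3(BJ)/def2-SVP; on a next step of the class allow for as much. For this step the sum is 4.8 kcal/mol and the barrier at B3LYP-D3(BJ)/def2-SVP 4.8 kcal/mol: 0.0 kcal/mol apart, within the allowance; with nothing added the two barriers lie 7.7 kcal/mol apart; this step is itself among the 194 steps counted.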